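`C=[C:3](O)[O:1][CH2:7][NH:4]C(N)=O`

The ring in which the bonds change has four atoms at the saddle point, C3, O1, C7 and N4, and the reaction as drawn is `C=[C:3](O)[O:1][CH2:7][NH:4]C(N)=O>>[O:1]=[CH2:7].C=[C:3](O)[NH:4]C(N)=O`. In this step a carbon-nitrogen bond forms, a carbon-nitrogen bond breaks, a carbon-oxygen bond breaks and a carbon-oxygen single bond becomes a double bond; the steps of its class, steps that start from one molecule, taken from two public data sets and computed anew, all share this pattern of bonds between the same elements. Membership goes by the changing bonds and by which of them share an atom, not by what else the molecule bears; the largest member has 10 non-hydrogen atoms. The reactant `C=[C:3](O)[O:1][CH2:7][NH:4]C(N)=O` is a single open-chain molecule that carries a urea group. C3 has three partners: a methylene end joined to it by a double bond, a hydroxyl group, and O1. O1 is joined by a single bond to C7, a carbon with two hydrogens, and C7 is joined to N4. N4 bears one hydrogen and the carbonyl carbon of the urea group, and that carbon also bears an amino group. N4-C3 forms, joining the nitrogen directly to the carbon that bears the hydroxyl group. C3-O1 breaks, and so does C7-N4. C7-O1 rises to a double bond. Two products result: formaldehyde `[CH2:7]=[O:1]`, made up of C7 and O1 with the two hydrogens on C7, and `C=[C:3](O)[NH:4]C(N)=O`, in which C3 bears N4 in place of O1 and N4 bears C3 in place of C7. Both barriers count from the minimum at the reactant end of the path, at B3LYP-D3(BJ)/def2-SVP in the gas phase, with geometries and harmonic frequencies of that level; in this class one molecule passes through the saddle point. To the electronic barrier is added the change in zero-point energy, the energy that a molecule's vibrations keep even at absolute zero. -1.5 kcal/mol: that is the correction of this step, whose barrier is 62.1 kcal/mol in electronic energy and 60.6 kcal/mol with zero-point energy. Over 123 counted steps of the class: a median correction of -1.9 kcal/mol, -2.9 kcal/mol to -1.2 kcal/mol for four in five; this step's correction lies inside that range. With 1.9 kcal/mol taken off, the electronic barrier met the barrier with zero-point energy within 1.0 kcal/mol in at least four of five counted steps; the same serves for a further step of the class. For this step the median correction gives 60.2 kcal/mol, the computed barrier 60.6 kcal/mol: a gap of 0.4 kcal/mol, inside the margin.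

How often such an estimate holds was counted on some computed cases of the class; for further cases it may hold less often.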